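The structure under discussion is `c1[cH:2][c:1](-[c:5]2[n:6](c(c(C(=O)CC)[cH:10]2)C)-[c:4]2ccc(S(N)(=O)=O)cc2)[c:3](cc1)[Cl:8]`. Starting at the propanoyl chain, its carbonyl carbon is attached to a five-membered aromatic ring. The next ring carbon carries a methyl group, and beyond it stands N6, which is bonded through N6-C4 to a benzene ring with a sulfonamide group opposite C4. Past N6 lies C5, and C5 holds a second benzene ring through C1-C5, the moving part of this case. The motion is the passage of two joined aromatic rings through one plane. Next to the axis, C2 bears a hydrogen, C3 bears a chlorine, C10 bears a hydrogen and N6 bears an aryl ring. The drawing gives the connections and leaves the geometry open. Both geometries and energies stem from OrbMol v2 (a neural network potential). Several questions follow from the drawing. Which atoms face each other as the rings pass? What angle separates the ring planes at each of the three points? How near do the atoms on either side of the axis come? Do the axis bond and the angle at C5 give way? Does the ring on N6 stay still? What does the passage cost, and how do its two ends compare? At the saddle point C3 faces C10 and C2 faces N6. At the transition state the angle between the two ring planes comes to 0°; it is about 65° in the form it leaves and about 65° in the form it reaches. The torsion angle C3-C1-C5-N6 is -179° in the transition state. Where C3 passes C10, the nearest approach is Cl8···H10 at 2.36 Å. At the saddle point, where C2 meets N6, H2···C4 is down to 2.19 Å. The angle C1-C5-N6 runs from 121° in the form it leaves to 125° at the saddle point and to 121° in the form it reaches. C1-C5 passes from 1.47 Å through 1.48 Å at the transition state to 1.47 Å. The potential was built to copy ωB97M-V/def2-TZVPD. N6-C4 turns as well on the way. The scale is gas-phase electronic energy, from the first minimum. The passage climbs to a saddle point 8.8 kcal/mol above the start. The barrier comes from a single initial conformer. The end lies at 0.2 kcal/mol against the start, which counts as level. Only this passage was computed, not the one that brings C3 past N6.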